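How high is the barrier for this step? Let us put the step on the board: `[Pd+:2](<-[OH:3][B-:1]([c:4]1ccc(F)cc1)(O)O)([c:6]1nc(C)ccc1-c1oc(nn1)-c1snnc1C)<-[P:5](c1ccccc1)(c1ccccc1)c1ccccc1>>[Pd:2]([c:6]1nc(ccc1-c1oc(-c2snnc2C)nn1)C)(<-[OH:3][B:1](O)O)(<-[P:5](c1ccccc1)(c1ccccc1)c1ccccc1)[c:4]1ccc(cc1)F` The source of structures and energies is a neural network potential, OrbMol v2. We start at the metal. Pd2 holds C6 of a pyridine ring by a plain bond, and it holds P5 and O3 by dative arrows. P5 belongs to triphenylphosphine. The pyridine ring carries a methyl group on the carbon at the far side of its nitrogen, and beside C6 it bears an oxadiazole ring, which in turn carries a methylated thiadiazole ring. O3 links Pd2 to B1, and B1 holds further hydroxyl groups together with a fluorophenyl ring through C4, its fluorine para to C4. Which group moves? The step is an aryl transfer from boron to palladium (a transmetalation). The drawing leaves several questions open, and we now follow the same atoms along the path. Which bonds are at stake? The bond Pd2-C4 is completed, and C4-B1 is lost. Where does C4 sit before the ring leaves boron? C4 already touches Pd2 at the start, though the drawing shows no bond between the two. How far along is the transfer at the top of the barrier? Pd2-C4 measures 2.13 Å at the top of the barrier, against 2.33 Å in the starting form and 2.04 Å in the final form. In the starting form C4-B1 is 1.65 Å, at the top of the barrier 2.01 Å. What happens around boron on the way? The total of the angles between the oxygens at B1 goes from 329° in the starting form to 343° at the top of the barrier and to 360° in the final form. B1-O3 moves from 1.56 Å through 1.48 Å at the top of the barrier to 1.40 Å. How are the groups arranged around the metal? Around Pd2, C4 faces P5 and O3 faces C6 at the top of the barrier. Do the bonds to the other ligands move as well? Pd2-P5 passes from 2.25 Å in the starting form to 2.31 Å at the top of the barrier and to 2.37 Å in the final form. Pd2-C6 comes to 1.98 Å at the top of the barrier, against 1.97 Å in the starting form and 1.97 Å in the final form. In the starting form the angle C6-Pd2-O3 is 169°, at the top of the barrier 165°, in the final form 169°. The potential was fitted to ωB97M-V/def2-TZVPD. Back to our opening question: how much energy does the climb cost? Gas-phase electronic energy is meant, counted from the first minimum, except where stated. We write down a 10.8 kcal/mol barrier in electronic energy. The path began from one initial conformer. Beside it we add a barrier of 10.5 kcal/mol in free energy at 298 K, low modes after Grimme and note a barrier of 18.9 kcal/mol in electronic energy for the way back. What is the balance of the whole step? The step ends 8.1 kcal/mol below its start in electronic energy. The free energy of the step at 298 K comes to -7.5 kcal/mol. Only this step of the coupling was computed, starting from the bound boronate.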